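Start with what you can read off the drawings. `FC(F)[C:3]#[N+:2][S-:8]` carries a difluoromethyl group on C3, and `CC#[N+][S-]` carries a methyl group in the same place; nothing else differs. The partner in both reactions is `CC(=O)O[C:4]1=[CH:6]CCC1`, where C4 holds the ester oxygen and C6 holds a hydrogen. For the difluoromethyl member, the reaction is `FC(F)[C:3]#[N+:2][S-:8].CC(=O)O[C:4]1=[CH:6]CCC1>>CC(=O)O[C@@:4]12CCC[C@@H:6]1[S:8][N:2]=[C:3]2C(F)F`. C3-C4 forms and S8-C6 forms. Where does the changed group sit, then? Directly on C3, an atom that gains a bond.

What would you forecast from these structures alone? The forecaster reasoned that electron density would flow from the alkene into the empty orbital of the dipole. It expected the methyl group to raise that orbital slightly. It expected the difluoromethyl group to lower that orbital and to make C3 more positive. The forecaster thought the interaction with the alkene would then be stronger. The forecaster concluded that the difluoromethyl member would have the lower barrier, and it guessed a figure for the gap between the two.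

Barriers are counted from the separated molecules; unless something else is named they are given in electronic energy, in the gas phase, at ωB97M-V/def2-TZVP//B3LYP-D3(BJ)/def2-SVP. The blind forecast that the difluoromethyl member would have the lower barrier holds: the barrier in electronic energy above the separated molecules at ωB97M-V/def2-TZVP//B3LYP-D3(BJ)/def2-SVP in the gas phase for the methyl member, 11.9 kcal/mol, is higher than that for the difluoromethyl member, 7.3 kcal/mol. As for the size of the gap, the blind forecast of 2.5 kcal/mol for the gap by which the difluoromethyl member would lie below the other, both barriers taken in electronic energy above the separated molecules at ωB97M-V/def2-TZVP//B3LYP-D3(BJ)/def2-SVP in the gas phase, came out 2.1 kcal/mol too small. Side by side, the barrier in electronic energy above the separated molecules at ωB97M-V/def2-TZVP//B3LYP-D3(BJ)/def2-SVP in the gas phase of the methyl member lies 4.6 kcal/mol above that of the difluoromethyl member.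

So what do you find when you open up each transition state? The bond orders are of Wiberg's kind, in the IAO basis, at B3LYP-D3(BJ)/def2-SVP. On the position along the path, the transition state is early in both members. The group you changed stands on C3. The bond to ask about next is C3-C4. Take that bond along with the mean of both forming bonds: the two members are about the same in the mean share of their change in bond order that the two forming bonds have made, the share of its change in bond order that C3-C4 has made and the synchronicity, all at the transition state.

What about S8-C6, the bond at the sulfur end? Here the two members part: the share of its change in bond order that S8-C6 has made at the transition state of the methyl member, 31%, is larger than that at the transition state of the difluoromethyl member, 24%. Now look inside the methyl member: S8-C6 and C3-C4 are about equally far along at the transition state of the methyl member.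

Where does each step end? Both products hold a new ring fused to the original carbon ring, with S8 bonded to C6 and C3 bonded to C4. In terms of energy, the reaction energy in electronic energy between the separate, relaxed molecules of the two sides at ωB97M-V/def2-TZVP//B3LYP-D3(BJ)/def2-SVP in the gas phase for the methyl member, -52.4 kcal/mol, is higher than that for the difluoromethyl member, -63.4 kcal/mol.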